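`C[C:5](C)(/[CH:4]=[CH:2]/c1ccoc1)[S:9][C:6]#[N:8]`

A: Take the ring of six reacting atoms at the saddle point, C2, C4, C5, S9, C6 and N8, in this step: `C[C:5](C)(/[CH:4]=[CH:2]/c1ccoc1)[S:9][C:6]#[N:8]>>C[C:5](C)=[CH:4][C@H:2](c1ccoc1)[N:8]=[C:6]=[S:9]`.

B: Which bonds does the drawing change?

A: N8-C2 forms and S9-C5 breaks. C5-C4 rises to a double bond, C4-C2 drops to a single bond, C6-N8 drops from a triple to a double bond, and C6-S9 rises to a double bond.

B: Which atom of the migrating group ends up on C2?

A: N8. The group is bound to C5 through sulfur on the left and to C2 through nitrogen on the right, and C6 stands between N8 and S9 on both sides. C5 carries its two methyl groups throughout, and C2 keeps the five-membered oxygen ring.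

A: As drawn, from left to right, this step is a [3,3]-sigmatropic rearrangement of an allylic cyanate or thiocyanate to an isocyanate or isothiocyanate.

B: Where were the structures found?

A: The saddle point and the minima on both sides were optimised at B3LYP-D3(BJ)/def2-SVP in the gas phase. Every other level here is a single point on those structures.

B: Then the questions are open. How high is the barrier for this shift of the group, how far does that number differ from level to level, and what does the reaction energy come to?

A: Energies are given in electronic energy at B3LYP-D3(BJ)/def2-SVP in the gas phase and a barrier is counted from the reactant at its lowest located minimum, unless something else is named. The calculation gives a barrier that comes to 13.8 kcal/mol in electronic energy above the reactant at its lowest located minimum at B3LYP-D3(BJ)/def2-SVP in the gas phase. Between the two ends of the step stands a -6.3 kcal/mol reaction energy in electronic energy between the reactant and the product, each at its lowest located minimum at B3LYP-D3(BJ)/def2-SVP in the gas phase.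

B: Next ωB97X-D/def2-SVP, with the basis set unchanged.

A: Its single point yields a barrier that comes to 20.8 kcal/mol in electronic energy above the reactant at its lowest located minimum at ωB97X-D/def2-SVP//B3LYP-D3(BJ)/def2-SVP in the gas phase. In electronic energy in the gas phase, the change from B3LYP-D3(BJ)/def2-SVP to ωB97X-D/def2-SVP//B3LYP-D3(BJ)/def2-SVP raises the barrier, counted from the reactant at its lowest located minimum, by 7.0 kcal/mol. For the overall step there is a -7.9 kcal/mol reaction energy in electronic energy between the reactant and the product, each at its lowest located minimum at ωB97X-D/def2-SVP//B3LYP-D3(BJ)/def2-SVP in the gas phase.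

B: Now the other basis set, starting with M06-2X/def2-TZVP.

A: On the optimised structures we have a barrier that comes to 22.0 kcal/mol in electronic energy above the reactant at its lowest located minimum at M06-2X/def2-TZVP//B3LYP-D3(BJ)/def2-SVP in the gas phase. In electronic energy in the gas phase, the change from B3LYP-D3(BJ)/def2-SVP to M06-2X/def2-TZVP//B3LYP-D3(BJ)/def2-SVP raises the barrier, counted from the reactant at its lowest located minimum, by 8.2 kcal/mol. The step as a whole comes with a -1.3 kcal/mol reaction energy in electronic energy between the reactant and the product, each at its lowest located minimum at M06-2X/def2-TZVP//B3LYP-D3(BJ)/def2-SVP in the gas phase.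

B: And ωB97M-V/def2-TZVP, the last one?

A: Those structures give a barrier that comes to 22.6 kcal/mol in electronic energy above the reactant at its lowest located minimum at ωB97M-V/def2-TZVP//B3LYP-D3(BJ)/def2-SVP in the gas phase. In electronic energy in the gas phase, the change from B3LYP-D3(BJ)/def2-SVP to ωB97M-V/def2-TZVP//B3LYP-D3(BJ)/def2-SVP raises the barrier, counted from the reactant at its lowest located minimum, by 8.8 kcal/mol. From reactant to product, this single point has a -0.5 kcal/mol reaction energy in electronic energy between the reactant and the product, each at its lowest located minimum at ωB97M-V/def2-TZVP//B3LYP-D3(BJ)/def2-SVP in the gas phase.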